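`N[C:6](=[CH2:2])/[CH:7]=[CH:8]/N`

Two amino groups sit on this open-chain diene, both directly on reacting atoms: one on the inner carbon C6 and one on the end carbon C8, in `N[C:6](=[CH2:2])/[CH:7]=[CH:8]/N>>N[C:6]1=[CH:7][CH:8](N)[CH2:2]1`.

The bonds that change in this step: a carbon-carbon bond forms, a carbon-carbon single bond becomes a double bond and two carbon-carbon double bonds become single bonds; the members of its class, steps that start from one molecule, drawn from a public data set and recomputed here, share this pattern. The sorting looks at the changing bonds and at which of them share an atom, at nothing beyond in the molecule; the members hold up to 10 non-hydrogen atoms.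

Reading along the chain of the reactant: C2 is a methylene end, with two hydrogens, double-bonded to C6. C6 carries its amino group and a single bond to C7. C7 has one hydrogen and a double bond to C8. C8, the other end of the chain, has one hydrogen and the other amino group. The C7-C8 double bond is drawn E, with C6 and the amino group on C8 trans across it. The molecule is neutral, with no ring and no formal charge.

The step joins the two ends of the chain: C8-C2 forms, a new bond. C6-C2 drops to a single bond, and C7-C8 drops to a single bond. C6-C7 rises to a double bond.

The product is a cyclobutene, a ring of four carbons. In that ring, C6 bears the amino group and C7 a hydrogen on the alkene carbons, C8 is a saturated carbon bearing a hydrogen and the other amino group, and C2 is a ring methylene.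

Barriers from the minimum at the reactant end of the path, in electronic energy, in the gas phase, on geometries optimised at B3LYP-D3(BJ)/def2-SVP. At M06-2X/def2-TZVP this step's barrier is 34.5 kcal/mol, at ωB97M-V/def2-TZVP 33.4 kcal/mol: a move by -1.1 kcal/mol. For that change the class's median is -1.5 kcal/mol over 388 steps computed alike; eight of ten lie between -1.9 kcal/mol and -1.1 kcal/mol; this step lies at the upper edge of that span. Add the class's median to a barrier at M06-2X/def2-TZVP: in eight of ten or more of these steps the sum lay within 0.4 kcal/mol of the barrier at ωB97M-V/def2-TZVP; on a next step of the class allow for as much. This step's own barriers, 34.5 kcal/mol at M06-2X/def2-TZVP and 33.4 kcal/mol at ωB97M-V/def2-TZVP, differ by 1.1 kcal/mol; adding the median gives 33.0 kcal/mol and leaves 0.4 kcal/mol: within the allowance. This step is itself among the 388 steps counted.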